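What sits on the reacting atoms in `COC(=O)[C:1](C(C)=O)=[N+:2]=[N-:4].N#C[C:9](C#N)=[CH2:6]>>COC(=O)[C@@:1]1(C(C)=O)[N:2]=[N:4][CH2:6][C:9]1(C#N)C#N`? C1, the carbon of the diazo unit, bears an ester group and an acetyl group. C9 bears two cyano groups, and the carbon doubly bonded to it, C6, is a methylene end. Two bonds form, C1-C9 and N4-C6, and the product is a ring of five atoms. The step drawn here, read from left to right, is a 1,3-dipolar cycloaddition of a diazo compound to an alkene.

What could be said before any calculation? The forecaster reasoned that no bond of the framework is lost, so the step should be clearly downhill. It argued that the ester and acetyl groups would make the diazo unit a poorer donor and raise the barrier. The two cyano groups should make the alkene a strong acceptor and keep the barrier in check. The forecaster expected the two adjacent quaternary centers to cost energy at the saddle point and in the product. It thought that the carbonyl groups would lose conjugation at C1, and that this would trim the energy released.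

What must be fixed before a height means anything? As for the terms of the count, what follows is electronic energy at ωB97M-V/def2-TZVP on geometries from B3LYP-D3(BJ)/def2-SVP in the gas phase, with each barrier counted from the separated molecules, wherever nothing else is named. How high, then, is the saddle point? The calculation finds a 20.7 kcal/mol barrier above the separated molecules, in electronic energy at ωB97M-V/def2-TZVP//B3LYP-D3(BJ)/def2-SVP in the gas phase. The blind forecast of 16.0 kcal/mol for the barrier in electronic energy above the separated molecules at ωB97M-V/def2-TZVP//B3LYP-D3(BJ)/def2-SVP in the gas phase proved 4.7 kcal/mol too low.

Is an electronic energy the quantity a chemist needs? Vibration is the next thing to ask about, and it brings a 21.7 kcal/mol barrier above the separated molecules, in electronic energy with zero-point energy at ωB97M-V/def2-TZVP//B3LYP-D3(BJ)/def2-SVP in the gas phase. Enthalpy comes next, with a 21.2 kcal/mol barrier above the separated molecules, in enthalpy at ωB97M-V/def2-TZVP//B3LYP-D3(BJ)/def2-SVP in the gas phase. Free energy is a further question, and the harmonic treatment answers it with a 34.8 kcal/mol barrier above the separated molecules, in free energy (harmonic, 1 atm) at ωB97M-V/def2-TZVP//B3LYP-D3(BJ)/def2-SVP in the gas phase. The low modes deserve a check of their own, and their treatment gives a 35.6 kcal/mol barrier above the separated molecules, in free energy (low modes after Grimme, 1 atm) at ωB97M-V/def2-TZVP//B3LYP-D3(BJ)/def2-SVP in the gas phase.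

What do these figures assume about concentration? A standard state is the reference concentration at which every species is counted, given for dissolved molecules as a fixed molarity and for gases as a fixed pressure. The harmonic treatment on the molar state gives a 32.9 kcal/mol barrier above the separated molecules, in free energy (harmonic, 1 M) at ωB97M-V/def2-TZVP//B3LYP-D3(BJ)/def2-SVP in the gas phase. The low-mode treatment on that state gives a 33.7 kcal/mol barrier above the separated molecules, in free energy (low modes after Grimme, 1 M) at ωB97M-V/def2-TZVP//B3LYP-D3(BJ)/def2-SVP in the gas phase.

From which point is all this counted? The two partners also form a complex at the reactant end of the path, and counted from that complex the calculation arrives at a 27.8 kcal/mol barrier above the complex of the two partners, in electronic energy at ωB97M-V/def2-TZVP//B3LYP-D3(BJ)/def2-SVP in the gas phase. For free energy the same complex gives a 29.8 kcal/mol barrier above the complex of the two partners, in free energy (low modes after Grimme, 1 M) at ωB97M-V/def2-TZVP//B3LYP-D3(BJ)/def2-SVP in the gas phase. How far apart do the two zeros lie? Counted from the complex of the two partners the barrier in electronic energy at B3LYP-D3(BJ)/def2-SVP in the gas phase is 9.9 kcal/mol higher than counted from the separated molecules. The depth of the complex is no sharp number here: in a double-zeta basis close partners borrow each other's basis functions, and that lowers both the complex and the transition state by a few kcal/mol against the separated molecules.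

Where does the step lead? The path ends with a reaction energy that comes to -6.8 kcal/mol between the minima at the two ends of the path, in electronic energy at ωB97M-V/def2-TZVP//B3LYP-D3(BJ)/def2-SVP in the gas phase. The same two minima show a reaction energy that comes to 2.1 kcal/mol between the minima at the two ends of the path, in electronic energy at B3LYP-D3(BJ)/def2-SVP in the gas phase. The two sides show a reaction energy that comes to -14.8 kcal/mol between the separate, relaxed molecules of the two sides, in electronic energy at ωB97M-V/def2-TZVP//B3LYP-D3(BJ)/def2-SVP in the gas phase. The blind forecast of -27.0 kcal/mol for the reaction energy in electronic energy between the separate, relaxed molecules of the two sides at ωB97M-V/def2-TZVP//B3LYP-D3(BJ)/def2-SVP in the gas phase proved 12.2 kcal/mol too low.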